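Let us start with what stands on the board. One partner is methanol, `CO`, drawn with labels as `[OH:3][CH3:2]`: C2 carries H2 and two further hydrogens, and O3 carries H3. The other partner is the ketone `CC(=O)C(N)O`, with labels `C[C:6](C(N)O)=[O:7]`. Its carbonyl carbon C6 bears a methyl group on one side and, on the other, a carbon that holds an amino group and a hydroxyl group. O7 is the carbonyl oxygen. The products are `C=O` and `CC(O)C(N)O`.

Which bonds must change? C2-H2 breaks and C6-H2 forms. O3-H3 breaks and O7-H3 forms. C2-O3 rises to a double bond, and C6-O7 drops to a single bond. The reacting atoms C2, H2, C6, O7, H3 and O3 close a ring of six atoms at the transition state.

Before we look at any number, we retell what a forecaster made of these structures alone. The forecaster reasoned that nothing on the board offers a catalyst, so both hydrogens would have to move in a single event with no intermediate. The forecaster expected the hydrogen on O3 to travel a short and soft way toward O7, and it reasoned that the transfer between the two carbons should be the hard part. One would then expect O3-H3 to change before C2-H2. The forecaster thought the transition state would sit near the middle of the bond changes. On the height, the forecaster argued that breaking a strong bond from carbon to hydrogen with no activation should be costly, and its guessed barrier followed from that.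

Now we walk the path from the reactant end. Two conventions come beforehand. On energies, barriers are counted from the complex of the two partners; unless something else is named they are given in electronic energy, in the gas phase, at B3LYP-D3(BJ)/def2-SVP. On bonds, by bond order is meant the Wiberg bond order in the IAO basis.

We look at the four bonds to H2 and H3 near the start of the stretch: 1% into the stretch of the path in which the bonds change, the electronic energy at B3LYP-D3(BJ)/def2-SVP in the gas phase stands at 16.6 kcal/mol above the complex of the two partners; C6-H2 is 1.94 Å long (bond order 0.05), O7-H3 is 1.59 Å long (0.12), C2-H2 is 1.11 Å long (0.91), O3-H3 is 0.98 Å long (0.75).

Where is the top of the path, and how high is it? For the climb the calculation gives a barrier in electronic energy above the complex of the two partners at B3LYP-D3(BJ)/def2-SVP in the gas phase that comes to 37.9 kcal/mol. A second treatment on the same geometry yields a barrier in electronic energy above the complex of the two partners at ωB97M-V/def2-TZVP//B3LYP-D3(BJ)/def2-SVP in the gas phase that comes to 42.5 kcal/mol. On the height, then: the blind forecast of 42.0 kcal/mol for the barrier in electronic energy above the complex of the two partners at B3LYP-D3(BJ)/def2-SVP in the gas phase came out 4.1 kcal/mol too high.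

As for the place of the top, the transition state comes at 43% of the stretch of the path in which the bonds change. The blind forecast that the transition state would be central holds: judged by how far the bond changes have come, the transition state is central.

Next we look at the same four bonds just beyond the top, where the two hydrogens stand between their old and new partners: 50% into the stretch of the path in which the bonds change, the electronic energy at B3LYP-D3(BJ)/def2-SVP in the gas phase stands at 34.6 kcal/mol above the complex of the two partners; C6-H2 is 1.21 Å long (bond order 0.64), O7-H3 is 1.03 Å long (0.64), C2-H2 is 1.48 Å long (0.28), O3-H3 is 1.38 Å long (0.23).

What about the sequence of the two new bonds? In the calculation along the path O7-H3 and C6-H2 change together. Regarding the two bonds that methanol gives up, the blind forecast that O3-H3 would change before C2-H2 along the path stays open: the calculation does not settle it.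

That leaves the number of stages. The forecast that the path would run in one stage holds: the path runs in one stage.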